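Start with what sits around the reacting atoms, as drawn: `COC[C@@H:1]([CH:8]=[CH2:3])[N+:5](C)(C)[O-:2]>>COC/[CH:1]=[CH:8]/[CH2:3][O:2][N:5](C)C`. The step drawn here, read from left to right, is a [2,3]-Meisenheimer rearrangement of an allylic amine oxide. In the reactant, N5 carries two methyl groups and has its other two bonds to O2 and C1. N5 bears a formal plus charge and O2 a formal minus charge. C1 is a stereocentre with four different partners: one hydrogen, a methoxymethyl group, N5 and the vinyl group. That vinyl group is made of C8, the inner carbon, and C3, the methylene end. C1, C8 and C3 form the three-carbon unit of the step, with C8 in the middle. C1-N5 breaks and C3-O2 forms. C8-C1 rises to a double bond, and C3-C8 drops to a single bond. The product is an allylic ether of dimethylhydroxylamine with no formal charges and no stereocentre. Its C8-C1 double bond is drawn trans, with the methoxymethyl group on C1 across from C3 on C8.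

The structures are the gas-phase ones throughout, and a solvent model is laid on them in single-point calculations; barriers are told in electronic energy, at B3LYP-D3(BJ)/def2-SVP; the zero of every barrier is the reactant at its lowest located minimum. From the gas phase to a conductor-like polarizable continuum model of toluene this step's barrier goes from 10.1 kcal/mol to 12.3 kcal/mol; the shift with the change of medium is +2.2 kcal/mol. Among the steps counted for the class, 91 in all, the same change of medium shifts the barrier by +2.4 kcal/mol in the median, and by +1.1 kcal/mol to +3.1 kcal/mol in eight of ten; this step, itself counted, lies within that span. For a further step that belongs to this class, add 2.4 kcal/mol to the value in the gas phase, and the result estimates that step's barrier in the conductor-like model of toluene, in most cases within 1.3 kcal/mol (so far does the span reach from its median); the margin tells how well the one medium's barrier can stand in for the other's, nothing on the continuum model's accuracy; more than half of the median shift is margin here (1.3 kcal/mol of 2.4 kcal/mol): the direction carries to a further step, the size much less so. Carried out on this step, the rule gives 10.1 kcal/mol plus 2.4 kcal/mol, that is 12.5 kcal/mol; the calculation in the conductor-like model of toluene gives 12.3 kcal/mol, so that 0.2 kcal/mol lies between the two, inside the margin; with nothing added the gap would be 2.2 kcal/mol.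

How often such an estimate holds was counted on some computed cases of the class; for further cases it may hold less often.

On the same geometries the more reliable ωB97M-V/def2-TZVP gives this step a gas-phase barrier of 20.5 kcal/mol.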